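`N[c:1]1[nH][c:4](=O)[o:9][cH:6]1`

Two bonds decide this step: C1-C4 forms and O9-C4 breaks. The starting material `N[c:1]1[nH][c:4](=O)[o:9][cH:6]1` is a five-membered ring in which O9 links the carbonyl carbon C4 to C6, and C6 is joined to C1, the carbon that carries the amino group. The ring nitrogen sits between C1 and C4 and keeps both of its ring bonds. In the product `N[C@:1]1([CH:6]=[O:9])N[C:4]1=O` C4 is bonded to C1 directly, so the nitrogen, C1 and C4 now make a three-membered ring. O9 leaves with C6. As drawn, C6-O9 rises to a double bond and C1-C6 drops to a single bond, which puts an aldehyde group on C1. At the saddle point the reacting atoms C1, C4, O9 and C6 form a ring of four atoms.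

How high is the climb for such a ring contraction? What does the product cost against the starting ring? How far does each number move when the method changes and the structures stay as they are? A word on conventions comes before any energy: barriers are counted from the minimum at the reactant end of the path; unless something else is named they are given in electronic energy, in the gas phase, at B3LYP-D3(BJ)/def2-SVP.

For the barrier, the calculation gives a set of three values: with the saddle point and the minima on both sides kept as optimised at B3LYP-D3(BJ)/def2-SVP, the barrier in electronic energy above the minimum at the reactant end of the path in the gas phase comes to 65.9 kcal/mol at M06-2X/def2-TZVP, 64.9 kcal/mol at ωB97M-V/def2-TZVP and 63.0 kcal/mol at B3LYP-D3(BJ)/def2-SVP.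

The energy of the reaction comes next. On the geometry's own method the calculation gives a reaction energy of 44.1 kcal/mol in electronic energy between the minima at the two ends of the path at B3LYP-D3(BJ)/def2-SVP in the gas phase. The next functional gives a reaction energy of 44.0 kcal/mol in electronic energy between the minima at the two ends of the path at M06-2X/def2-TZVP//B3LYP-D3(BJ)/def2-SVP in the gas phase. The third gives a reaction energy of 43.3 kcal/mol in electronic energy between the minima at the two ends of the path at ωB97M-V/def2-TZVP//B3LYP-D3(BJ)/def2-SVP in the gas phase.

That leaves the shifts of the barrier against the method that found the structures. According to the calculation, going from B3LYP-D3(BJ)/def2-SVP to M06-2X/def2-TZVP//B3LYP-D3(BJ)/def2-SVP, in electronic energy in the gas phase, raises the barrier, counted from the minimum at the reactant end of the path, by 3.0 kcal/mol. For the other functional, going from B3LYP-D3(BJ)/def2-SVP to ωB97M-V/def2-TZVP//B3LYP-D3(BJ)/def2-SVP, in electronic energy in the gas phase, raises the barrier, counted from the minimum at the reactant end of the path, by 2.0 kcal/mol.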